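`CCOC(=O)[C:4]([O:8][CH2:3][CH:9]=[CH2:6])=[CH2:2]`

Notes to self, starting from the drawing. C4 carries the ester group and O8, and its double bond runs to the methylene end C2. O8 links C4 to C3, the start of an allyl chain with no substituent on it: C3 is joined to C9, and C9 has a double bond to the methylene end C6.

The reaction as drawn: `CCOC(=O)[C:4]([O:8][CH2:3][CH:9]=[CH2:6])=[CH2:2]>>CCOC(=O)[C:4](=[O:8])[CH2:2][CH2:6][CH:9]=[CH2:3]`.

The step drawn here, read from left to right, is a Claisen-type [3,3]-sigmatropic rearrangement of an allyl vinyl or allyl aryl ether, sulfide or amine.

C2-C6 forms and O8-C3 breaks. C4-O8 rises to a double bond, and so does C3-C9. C2-C4 drops to a single bond, and so does C9-C6. The ester group stays on C4, which ends up as a ketone carbon next to the ester carbon.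

What should the ester group do to the climb? The forecaster reasoned that it would stabilise the partial charge on the oxygen side of the breaking bond. That should trim the barrier relative to an allyl vinyl ether lacking the ester. The forecaster reasoned that the strong ketone carbonyl would make the step clearly exothermic. It thought the link between the two carbonyls would add a small gain, which is probably mistaken, as adjacent carbonyls usually destabilise each other.

Now the numbers. Unless something else is named, an energy here is an electronic energy at ωB97M-V/def2-TZVP on geometries from B3LYP-D3(BJ)/def2-SVP in the gas phase, and a barrier is counted from the reactant at its lowest located minimum.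

The calculation gives a barrier of 29.7 kcal/mol in electronic energy above the reactant at its lowest located minimum at ωB97M-V/def2-TZVP//B3LYP-D3(BJ)/def2-SVP in the gas phase. On the height of the climb, the blind forecast of 27.0 kcal/mol for the barrier in electronic energy above the reactant at its lowest located minimum at ωB97M-V/def2-TZVP//B3LYP-D3(BJ)/def2-SVP in the gas phase was 2.7 kcal/mol too low.

Next, the same saddle point in other kinds of energy. Adding the vibrational ground state brings a barrier of 28.8 kcal/mol in electronic energy with zero-point energy above the reactant at its lowest located minimum at ωB97M-V/def2-TZVP//B3LYP-D3(BJ)/def2-SVP in the gas phase. On the geometry side, going from electronic energy to electronic energy with zero-point energy at B3LYP-D3(BJ)/def2-SVP in the gas phase moves the barrier, counted from the reactant at its lowest located minimum, by 0.9 kcal/mol, which counts as about the same.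

The enthalpy of activation is the enthalpy difference between the transition state and the reactant at a given temperature.

That step brings a barrier of 28.3 kcal/mol in enthalpy above the reactant at its lowest located minimum at ωB97M-V/def2-TZVP//B3LYP-D3(BJ)/def2-SVP in the gas phase. For comparison, going from electronic energy to enthalpy at B3LYP-D3(BJ)/def2-SVP in the gas phase lowers the barrier, counted from the reactant at its lowest located minimum, by 1.4 kcal/mol.

Free energy is the next stop, with a barrier of 29.8 kcal/mol in free energy (harmonic, 1 atm) above the reactant at its lowest located minimum at ωB97M-V/def2-TZVP//B3LYP-D3(BJ)/def2-SVP in the gas phase. Its counterpart on the geometry side: going from electronic energy to free energy (harmonic, 1 atm) at B3LYP-D3(BJ)/def2-SVP in the gas phase moves the barrier, counted from the reactant at its lowest located minimum, by 0.1 kcal/mol, which counts as about the same.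

Treating the low modes differently brings a barrier of 29.5 kcal/mol in free energy (low modes after Grimme, 1 atm) above the reactant at its lowest located minimum at ωB97M-V/def2-TZVP//B3LYP-D3(BJ)/def2-SVP in the gas phase. The change of standard state gives a barrier of 29.8 kcal/mol in free energy (harmonic, 1 M) above the reactant at its lowest located minimum at ωB97M-V/def2-TZVP//B3LYP-D3(BJ)/def2-SVP in the gas phase and a barrier of 29.5 kcal/mol in free energy (low modes after Grimme, 1 M) above the reactant at its lowest located minimum at ωB97M-V/def2-TZVP//B3LYP-D3(BJ)/def2-SVP in the gas phase.

Now the level of theory. With the saddle point and the minima on both sides kept as optimised at B3LYP-D3(BJ)/def2-SVP, the barrier in electronic energy above the reactant at its lowest located minimum in the gas phase comes to 25.2 kcal/mol at B3LYP-D3(BJ)/def2-SVP, 26.1 kcal/mol at B3LYP/6-31G(d), 29.5 kcal/mol at M06-2X/6-31G(d), 31.5 kcal/mol at ωB97X-D/def2-SVP and 29.7 kcal/mol at ωB97M-V/def2-TZVP.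

Taking the shifts one at a time, set against B3LYP-D3(BJ)/def2-SVP, B3LYP/6-31G(d)//B3LYP-D3(BJ)/def2-SVP moves the barrier, counted from the reactant at its lowest located minimum, by 0.9 kcal/mol, which counts as about the same, both in electronic energy in the gas phase. Second in the row, set against B3LYP-D3(BJ)/def2-SVP, M06-2X/6-31G(d)//B3LYP-D3(BJ)/def2-SVP raises the barrier, counted from the reactant at its lowest located minimum, by 4.3 kcal/mol, both in electronic energy in the gas phase. Third, set against B3LYP-D3(BJ)/def2-SVP, ωB97X-D/def2-SVP//B3LYP-D3(BJ)/def2-SVP raises the barrier, counted from the reactant at its lowest located minimum, by 6.3 kcal/mol, both in electronic energy in the gas phase.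

Last, where the step leads. The path ends with a reaction energy of -19.3 kcal/mol in electronic energy between the minima at the two ends of the path at ωB97M-V/def2-TZVP//B3LYP-D3(BJ)/def2-SVP in the gas phase. The calculation also has a reaction energy of -17.8 kcal/mol in electronic energy between the minima at the two ends of the path at B3LYP-D3(BJ)/def2-SVP in the gas phase. The two sides come to a reaction energy of -16.4 kcal/mol in electronic energy between the separate, relaxed molecules of the two sides at ωB97M-V/def2-TZVP//B3LYP-D3(BJ)/def2-SVP in the gas phase.

The blind forecast of -20.0 kcal/mol for the reaction energy in electronic energy between the separate, relaxed molecules of the two sides at ωB97M-V/def2-TZVP//B3LYP-D3(BJ)/def2-SVP in the gas phase was 3.6 kcal/mol too low.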